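What sits on the reacting atoms can be read from the drawing: `C[S@:9](=[O:2])[C@:3]1(c2ccco2)CCCC[CH2:5]1>>C[S:9][OH:2].c1coc([C:3]2=[CH:5]CCCC2)c1`. The step drawn here, read from left to right, is a sulfoxide syn elimination. On the left stands a single molecule built on a six-membered carbocycle. Its carbon C3 bears two substituents outside that ring: a furan ring, joined through the carbon beside the furan oxygen, and the sulfinyl sulfur S9, which carries O2 and a methyl group. S9 is drawn with a defined configuration. C5 is a ring methylene carbon bonded to C3, and H5 is one of its two hydrogens. On the right stand two molecules. H5 passes from C5 to O2: H5-C5 breaks and H5-O2 forms. C3-S9 breaks, and C5-C3 rises to a double bond. The smaller product is methanesulfenic acid, in which O2 is singly bonded to S9, its link to sulfur having been drawn double on the left. The larger product is a cyclohexene, with the furan ring on the alkene carbon C3 and a single hydrogen on the alkene carbon C5. The zero of every barrier is the reactant at its lowest located minimum; barriers are told in electronic energy, at B3LYP-D3(BJ)/def2-SVP; the structures are the gas-phase ones throughout, and a solvent model is laid on them in single-point calculations. This step's barrier stands at 20.7 kcal/mol in the gas phase and at 22.7 kcal/mol in a conductor-like polarizable continuum model of acetonitrile, a shift of +2.0 kcal/mol with the change of medium. Taking the 106 counted steps of the class together, the same change of medium shifts the barrier by +2.0 kcal/mol in the median, and by +0.8 kcal/mol to +3.0 kcal/mol in eight of ten; this step, itself counted, lies within that span. With a further step of the class in view, the class's rule gives that step's barrier in the conductor-like model of acetonitrile as the one in the gas phase plus 2.0 kcal/mol; the margin on that is 1.2 kcal/mol, the farthest that the span runs from its median; the margin is on the shift alone, not on how true the continuum model is; with 1.2 kcal/mol of margin on 2.0 kcal/mol, eight cases of ten share the sign of the shift, while its size runs from +0.8 kcal/mol to +3.0 kcal/mol. For the step at hand, 20.7 kcal/mol plus 2.0 kcal/mol gives 22.7 kcal/mol, the very value computed in the conductor-like model of acetonitrile, to the tenth; without the 2.0 kcal/mol of the rule the gap is 2.0 kcal/mol. With the geometries unchanged, a better level, ωB97M-V/def2-TZVP, gives this step a gas-phase barrier of 36.9 kcal/mol.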